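Look at the drawings first, as anyone planning this reaction would. The ketene `CC(C)O[C:7](=[O:10])[CH:6]=[C:3]=[O:1]` has a chain that runs from O10 through C7 and C6 to C3, and C3 carries the ketene oxygen O1. An isopropoxy group sits on C7. The alkyne `[CH:5]#[C:4]OCC` has an ethoxy group on C4, and C5 is its terminal carbon, still bearing its hydrogen. Two bonds must form, O10-C4 and C3-C5. The product `CCO[c:4]1[cH:5][c:3](=[O:1])[cH:6][c:7](OC(C)C)[o:10]1` holds a six-membered ring with one oxygen in it. The second member keeps the alkyne and swaps the isopropoxy group on C7 for a phenyl group, which gives the ketene `[O:1]=[C:3]=[CH:6][C:7](=[O:10])c1ccccc1` and the product `CCO[c:4]1[cH:5][c:3](=[O:1])[cH:6][c:7](-c2ccccc2)[o:10]1`. The changed group stands on C7, right next to O10, the atom that takes up one of the new bonds.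

From the structures one would expect electron density to flow from the alkyne into the ketene. The forecaster reasoned that the oxygen of the isopropoxy group would push density into the carbonyl at C7, and that the chain would then demand less from the alkyne. It expected that ketene to give up some ground-state stabilisation as the ring closes, which would also raise the barrier. The forecaster mistakenly thought the phenyl ring could take up negative charge building on O10, C7 and C6; the ring sits on the middle atom of that enolate unit, so the charge cannot spread into it by resonance. It judged that the phenyl group would donate into the carbonyl less strongly than an alkoxy oxygen, and that the phenyl ketene would start out less stabilised. The forecaster expected the phenyl member to have the lower barrier, and it guessed a size for the gap.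

Energies are given in electronic energy at ωB97M-V/def2-TZVP//B3LYP-D3(BJ)/def2-SVP in the gas phase, unless something else is named, and a barrier is counted from the separated molecules. The blind forecast that the phenyl member would have the lower barrier holds: the barrier in electronic energy above the separated molecules at ωB97M-V/def2-TZVP//B3LYP-D3(BJ)/def2-SVP in the gas phase for the phenyl member, 8.8 kcal/mol, is lower than that for the isopropoxy member, 9.9 kcal/mol. The size of the gap: the blind forecast of 2.5 kcal/mol for the gap by which the phenyl member would lie below the other, both barriers taken in electronic energy above the separated molecules at ωB97M-V/def2-TZVP//B3LYP-D3(BJ)/def2-SVP in the gas phase, came out 1.4 kcal/mol too large, which counts as a hit.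

Set one member against the other, the barrier in electronic energy above the separated molecules at ωB97M-V/def2-TZVP//B3LYP-D3(BJ)/def2-SVP in the gas phase of the phenyl member lies 1.1 kcal/mol below that of the isopropoxy member. The two members also carry a second pair of barriers: the barrier in electronic energy above the separated molecules at B3LYP-D3(BJ)/def2-SVP in the gas phase for the phenyl member, 2.1 kcal/mol, is lower than that for the isopropoxy member, 3.2 kcal/mol.

Now the transition states. O10 is the neighbour of the changed carbon, and the bond to look at now is O10-C4. O10-C4 at the transition state of the phenyl member, 2.70 Å, is shorter than that bond at the transition state of the isopropoxy member, 2.74 Å. C3 lies two bonds from C7, across C6, and the partner bond there is C3-C5. C3-C5 at the transition state of the phenyl member, 2.14 Å, is longer than that bond at the transition state of the isopropoxy member, 2.08 Å.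

The two forming bonds can also be read by how far each has come within its own member. For that reading, bond orders are Wiberg bond orders in the IAO basis, at B3LYP-D3(BJ)/def2-SVP. C3-C5 is further along than O10-C4 at the transition state of the isopropoxy member, and at the transition state of the phenyl member, C3-C5 is further along than O10-C4. The two members are about the same in the mean share of their change in bond order that the two forming bonds have made and the synchronicity, all at the transition state. The place of the transition state on the path comes next: the transition state is early in both members.

For the end of the step, the reaction energy in electronic energy between the separate, relaxed molecules of the two sides at ωB97M-V/def2-TZVP//B3LYP-D3(BJ)/def2-SVP in the gas phase for the isopropoxy member, -54.4 kcal/mol, is higher than that for the phenyl member, -68.5 kcal/mol.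

Does the C3-C5 distance at the transition state go along with the barrier here?

In this pair the lower barrier in electronic energy above the separated molecules at ωB97M-V/def2-TZVP//B3LYP-D3(BJ)/def2-SVP in the gas phase goes with the longer C3-C5 distance at the transition state.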